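`[CH2:8]=[S+:9][O-:6].C/[CH:4]=[CH:2]\c1cccnc1`

Notes on this one, for later. The ring to hold in mind is the ring of five reacting atoms at the transition state, endo: C8, S9, O6, C2 and C4, in that order around. The reaction as drawn is `[CH2:8]=[S+:9][O-:6].C/[CH:4]=[CH:2]\c1cccnc1>>C[C@@H:4]1[CH2:8][S:9][O:6][C@@H:2]1c1cccnc1`.

Start with the left partner, `[CH2:8]=[S+:9][O-:6]`. It is a three-atom chain: the methylene carbon C8 is double-bonded to sulfur S9, and S9 carries oxygen O6 through a single bond. S9 has a formal plus charge and O6 a formal minus charge. The ends of the chain are C8 and O6, with S9 in the middle.

The other partner, `C/[CH:4]=[CH:2]\c1cccnc1`, is an alkene with two different ends. C4 carries a methyl group and one hydrogen; C2 carries one hydrogen and a six-membered ring with one nitrogen. That nitrogen ring is joined through a carbon separated from the ring nitrogen by one carbon. As drawn, the methyl group and the nitrogen ring stand on the same side of the double bond.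

Now pair the ends. Which end of the chain goes to which alkene carbon? The product as drawn answers that: `C[C@@H:4]1[CH2:8][S:9][O:6][C@@H:2]1c1cccnc1`. There C8 is bonded to C4 and O6 is bonded to C2, so the methyl-bearing carbon is next to the methylene group and the carbon with the nitrogen ring is next to oxygen.

Two bonds form in this one step: C8-C4 and O6-C2. C8-S9 drops to a single bond, and C4-C2 drops to a single bond. S9-O6 is drawn as a single bond on both sides. The product has no formal charges, and its saturated ring of five atoms holds sulfur and oxygen as neighbours. C4 and C2 are drawn as stereocentres there. No hydrogen changes its carbon, and no atom of the nitrogen ring is labelled.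

How high is the barrier of this step?

Each number in a solvent rests on single points at the gas-phase geometries, in electronic energy at B3LYP-D3(BJ)/def2-SVP, and is set against the gas phase; the barrier is counted from the complex of the two partners; up to 0.5 kcal/mol counts as about the same. The calculation gives the step a barrier of 16.9 kcal/mol in the gas phase. Acetonitrile lowers the barrier by 1.5 kcal/mol in the conductor-like model and lowers it by 2.0 kcal/mol in SMD. Toluene lowers the barrier by 0.7 kcal/mol in the conductor-like model and lowers it by 1.0 kcal/mol in SMD. Of the two solvents in the conductor-like model, acetonitrile gives the lower barrier, by 0.8 kcal/mol. By charge is meant the IAO charge. The labelled atoms are C8, S9 and O6 of the three-atom chain and C4 and C2 of the alkene: C8-C4 and O6-C2 form, C8-S9 and C4-C2 drop to a single bond, and S9-O6 is drawn single on both sides. At the transition state the labelled atoms bear 0.45 e less charge, signs aside, than at the reactant end of the path. Of every 100 steps computed alike whose labelled atoms bear over 0.10 e less charge, signs aside, at the transition state, acetonitrile in the conductor-like model lowers the barrier in 31, leaves it about the same in 35 and raises it in 34: this step is one of the 31 with the lower barrier; in SMD acetonitrile lowers this step's barrier. On the same geometries the more reliable ωB97M-V/def2-TZVP gives this step a gas-phase barrier of 26.1 kcal/mol.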